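`Cl/[CH:8]=[CH:1]/[CH:5]=[CH2:6].c1coc(C[CH:9]=[O:4])c1`

What does a chlorine on C8 do to the exo addition of a diene to the aldehyde `O=CCc1ccco1`? The chloro member is drawn as `Cl/[CH:8]=[CH:1]/[CH:5]=[CH2:6].c1coc(C[CH:9]=[O:4])c1>>Cl[C@H:8]1[CH:1]=[CH:5][CH2:6][C@H:9](Cc2ccco2)[O:4]1`. The chlorine sits on C8, a diene terminus and itself a reacting atom. The hydrogen member uses the diene `[CH2:6]=[CH:5][CH:1]=[CH2:8]`, with a hydrogen in that place. C9, the carbonyl carbon, carries the furylmethyl group in both members. Two bonds form: C6-C9 joins one diene terminus to the carbonyl carbon, and C8-O4 joins the other terminus to the carbonyl oxygen. C5-C1 rises to a double bond, C1-C8, C5-C6 and C9-O4 drop to single bonds, and a six-membered ring closes.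

From the structures one would expect cationic character reaching toward C8 on the way to the transition state. The forecaster reasoned that chlorine could feed that centre through its lone pairs. Its inductive pull was expected to work the other way. The forecaster also expected a slight attractive contact between the chlorine and the aldehyde. On balance the chloro diene should reach its transition state somewhat more easily than the hydrogen member. The gap should be real but small, since chlorine would be only a weak donor.

Energies are given in electronic energy at ωB97M-V/def2-TZVP//B3LYP-D3(BJ)/def2-SVP in the gas phase and a barrier is counted from the separated molecules, unless something else is named. On the direction of the change, the blind forecast that the chloro member would have the lower barrier holds: the barrier in electronic energy above the separated molecules at ωB97M-V/def2-TZVP//B3LYP-D3(BJ)/def2-SVP in the gas phase for the hydrogen member, 24.7 kcal/mol, is higher than that for the chloro member, 22.8 kcal/mol. Set side by side, the barrier in electronic energy above the separated molecules at ωB97M-V/def2-TZVP//B3LYP-D3(BJ)/def2-SVP in the gas phase of the chloro member lies 1.9 kcal/mol below that of the hydrogen member. The blind forecast of 1.5 kcal/mol for the gap by which the chloro member would lie below the other, both barriers taken in electronic energy above the separated molecules at ωB97M-V/def2-TZVP//B3LYP-D3(BJ)/def2-SVP in the gas phase, came out 0.4 kcal/mol too small, which counts as a hit.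

Now the two transition states. The bond orders are of Wiberg's kind, in the IAO basis and the charges are IAO charges, at B3LYP-D3(BJ)/def2-SVP. The bond to ask about is C8-O4, at the changed carbon. The two members are about the same in the C8-O4 distance, the charge on C6, the charge on C9 and the charge on O4, all at the transition state. Then comes C6-C9, at the other diene terminus: C6-C9 at the transition state of the chloro member, 2.00 Å, is shorter than that bond at the transition state of the hydrogen member, 2.05 Å. Within the chloro member, at the transition state of the chloro member, C8-O4 is less advanced than C6-C9. Back at the changed atom, the charge on C8 at the transition state of the hydrogen member, -0.12 e, is more negative than that at the transition state of the chloro member, -0.01 e.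

Where does each saddle point stand on its path? The transition state of the chloro member is early, while the transition state of the hydrogen member is central. The chloro member ends in `Cl[C@H]1C=CC[C@H](Cc2ccco2)O1` and the hydrogen member in `C1=CC[C@H](Cc2ccco2)OC1`, and the reaction energy in electronic energy between the separate, relaxed molecules of the two sides at ωB97M-V/def2-TZVP//B3LYP-D3(BJ)/def2-SVP in the gas phase for the hydrogen member, -29.4 kcal/mol, is higher than that for the chloro member, -34.1 kcal/mol. Finally, the barrier in electronic energy above the separated molecules at B3LYP-D3(BJ)/def2-SVP in the gas phase for the hydrogen member, 19.4 kcal/mol, is higher than that for the chloro member, 17.7 kcal/mol.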